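`CNC(=O)[c:5]1[n:4][n:8][cH:3][n:1][n:10]1.CO[C:9]#[CH:7]`

A methylamide group on C5 and a hydrogen on C3 occupy the two carbon atoms of the six-membered ring, and a methoxy group on C9 and a hydrogen on C7 occupy the two carbon atoms of the triple bond, in the reaction as drawn: `CNC(=O)[c:5]1[n:4][n:8][cH:3][n:1][n:10]1.CO[C:9]#[CH:7]>>CNC(=O)[C@:5]12[N:4]=[N:8][C@H:3]([N:1]=[N:10]1)[CH:7]=[C:9]2OC`. The step drawn here, read from left to right, is a Diels-Alder reaction of an azine with an alkyne. The azine `CNC(=O)[c:5]1[n:4][n:8][cH:3][n:1][n:10]1` is a ring of six atoms in the sequence C5, N4, N8, C3, N1, N10, so its two carbon atoms stand opposite each other and each lies between two nitrogen atoms. The alkyne `[CH:7]#[C:9]OC` is methoxyacetylene, with its triple bond between C9 and C7. Two bonds form: C5-C9 joins the ring carbon bearing the amide to the alkyne carbon bearing oxygen, and C3-C7 joins the two carbon atoms bearing hydrogen. Across the ring, C5-N4, C5-N10, N8-C3 and N1-C3 each drop to a single bond, while N4-N8 and N10-N1 each rise to a double bond. C9-C7 is drawn as a triple bond in the alkyne and as a double bond in the product. In `CNC(=O)[C@:5]12[N:10]=[N:1][C@H:3]([CH:7]=[C:9]1OC)[N:8]=[N:4]2`, C5 and C3 are bridgeheads joined by three bridges of two atoms each, N4-N8, N10-N1 and C9-C7; C5 now bears the amide group and three ring atoms, C3 a hydrogen and three ring atoms. Both barriers count from the separated molecules, at B3LYP-D3(BJ)/def2-SVP, with geometries and harmonic frequencies of that level, as ideal gases at 298.15 K and 1 atm each; in this class two molecules meet at the saddle point. A free energy of activation holds more than the electronic barrier: the changes in zero-point energy and thermal enthalpy, and the entropy change times minus the temperature. For this step the calculation gives 4.6 kcal/mol in electronic energy and 18.9 kcal/mol in free energy: its correction is +14.3 kcal/mol. +13.8 kcal/mol is the entropy term by itself: where two molecules moved and turned freely, one unit does so at the saddle point, and the rest has become vibration. The class is counted over 182 steps: their median correction is +14.5 kcal/mol, and four in five of them fall between +12.5 kcal/mol and +16.4 kcal/mol; the step told here lies inside that range. For a further step of the class: its electronic barrier plus 14.5 kcal/mol, margin 2.0 kcal/mol: enough in at least four of five counted steps. Here: 19.1 kcal/mol by the sum, 18.9 kcal/mol by the calculation: 0.2 kcal/mol apart, inside the margin. B3LYP-D3(BJ)/def2-SVP puts this step's electronic barrier too low: on the same geometries ωB97M-V/def2-TZVP gives 11.7 kcal/mol.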